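A: Which bonds form and which break in this step? `[Pd+:2]<-1<-2(<-[P:3](C)(C)c3ccccc3[P:5]1(C)C)([c:1]1ccc(-c3sc(cc3)/C=C/c3ccc(cc3)OC)s1)<-[CH:4](C#N)=[CH2:6]2>>[Pd+:2]<-1<-2<-3(<-[P:3](c4c(cccc4)[P:5]3(C)C)(C)C)[C@@H:4](C#N)[CH2:6][c:1]13sc(-c1sc(/C=C/c4ccc(cc4)OC)cc1)c[cH]32`

B: In the drawing C1-C6 forms while Pd2-C6 breaks and Pd2-C1 loosens; Pd2-C4 becomes a σ bond and C4-C6 drops from a double to a single bond.

A: What kind of step is that?

B: What happens here is the shift of an aryl carbon from cationic palladium to a bound alkene.

A: What are we reading from?

B: Behind the energies and coordinates stands the neural network potential OrbMol v2.

A: Good. What sits on the metal?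

B: In the starting complex Pd2 holds bis(dimethylphosphino)benzene. Its benzene ring carries P3 and P5 on neighbouring carbons, and methyl groups fill the other places on each phosphorus. Pd2 also carries C1, a carbon of a thiophene ring. The other carbon beside that ring's sulfur bears a second thiophene, and this one leads through an ethene link to a phenyl ring with a methoxy group. The alkene is C4-C6, where C4 carries a nitrile group and C6 is a methylene.

A: How do we read the bonds to Pd2 in the drawing?

B: Arrows in the drawing mark ligand atoms that lend electrons to the metal, and neighbouring carbons with arrows are held side-on as one unit.

A: What charge does the complex carry?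

B: The complex bears one positive charge in all, and no counterion was included.

A: The drawing leaves some things open. Does the alkene have to turn before the step?

B: The alkene starts in the plane of the other ligands, so no turn from an upright form is in the barrier.

A: What stands opposite what on Pd2?

B: On Pd2, C1 lies opposite P3 at the start and C4 opposite P5 at the end, and no rearranged form was calculated.

A: And what holds the thiophene ring at the end?

B: At the end the ring that moved is held side-on by Pd2, through C1 and a neighbouring carbon, drawn as two arrows. In that final form C6 is a methylene between C1 and C4, and C4 carries the nitrile group, a hydrogen and Pd2.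

A: Now the shape at the three points. How does the new bond develop?

B: C1-C6 moves from 2.64 Å before the step to 2.09 Å in the transition state and to 1.51 Å after the step.

A: And the bonds from the metal to these carbons?

B: Before the step Pd2-C1 is 2.05 Å, at the saddle point 2.09 Å. At the transition state Pd2-C6 reads 2.38 Å; it is 2.36 Å before the step and 2.76 Å after the step.

A: What happens along the alkene?

B: C4-C6 passes from 1.36 Å through 1.42 Å in the transition structure to 1.53 Å. Pd2-C4 is 2.17 Å at the transition state and 2.09 Å after the step.

A: What about the phosphorus atoms?

B: Pd2-P3 runs from 2.36 Å through 2.30 Å in the transition state to 2.24 Å. Pd2-P5 runs from 2.26 Å before the step to 2.28 Å at the saddle and to 2.34 Å after the step. The angle P3-Pd2-P5 is 85° before the step, 84° at the transition state and 86° after the step.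

A: On to the energies. Were they taken as they stood?

B: OrbMol v2 approximates ωB97M-V/def2-TZVPD, and a small network trained at this level on like steps corrected its electronic energies.

A: Where do we count from?

B: Gas-phase electronic energy is meant, measured from the starting minimum. The step takes a climb of 4.9 kcal/mol to the saddle point. One starting conformer lies behind the barrier.

A: And where does it end?

B: Counted from the start, the final form is 25.5 kcal/mol lower. The final form faces a return barrier of 30.4 kcal/mol.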